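Student: How far along its path does the saddle point lie in `[F:3][C:1][F:5].Fc1ccc([C:8]#[C:2]c2ccccc2)cc1>>Fc1ccc([C:8]2=[C:2](c3ccccc3)[C@@:1]2([F:3])[F:5])cc1`, and where does that stand among steps of its kind?

Tutor: Start with the bonds that have to be made. C1-C8 forms and C1-C2 forms, so the carbon C1 ends up joined to both alkyne carbons. C8-C2 drops from a triple to a double bond. No bond breaks as drawn. F3 and F5 stay on C1 from one side of the arrow to the other, each on a single bond as drawn. As drawn, from left to right, this step is an addition of a singlet carbene to an alkyne (a cyclopropene forms).

Now take the molecules one at a time. The partner `[F:3][C:1][F:5]` is difluorocarbene: one carbon, C1, carrying two fluorine atoms, F3 and F5, and no other group. As drawn, C1 has just those two bonds. The other partner, `Fc1ccc([C:8]#[C:2]c2ccccc2)cc1`, is an alkyne with an aryl group at each end. C8 and C2 are its two alkyne carbons, and neither bears a hydrogen. C8 carries a benzene ring with a fluorine atom in the para position. C2 carries a plain phenyl group. That ring fluorine is a different atom from F3 and F5, and it stands on none of the bonds that change. Neither aryl ring changes as drawn.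

The product `Fc1ccc([C:8]2=[C:2](c3ccccc3)[C:1]2([F:3])[F:5])cc1` holds a three-membered ring of carbon atoms. Its ring atoms are C1, C2 and C8. C1 now has four bonds, to F3, F5, C8 and C2. C8 keeps its fluorinated aryl group and C2 keeps its phenyl group, so each carbon of the ring double bond bears one aryl group, while the third ring carbon bears the two fluorine atoms.

The two alkyne carbons differ in their aryl groups, so C1-C8 and C1-C2 are two separate bonds to watch, each with its own distance and its own bond order. How far have they come at the saddle point? The calculation followed the path from that saddle point down to both ends.

At B3LYP-D3(BJ)/def2-SVP in the gas phase: electronic energies, counted from the complex of the two partners; a bond's progress is the share made of its change in Wiberg bond order between the path's two ends. 5.6 kcal/mol up to the saddle point, -52.6 kcal/mol from end to end of the path. The saddle point in numbers: C1-C8 2.10 Å (bond order 0.32) and C1-C2 2.53 Å (bond order 0.21). 25%: so far, on the mean, the two forming bonds have come at the saddle point; over 45 steps of the class, computed alike, the median is 26%, and the middle eight tenths run from 18% to 31%: this step lies inside that span. Of these steps the half with a reaction energy of -66.8 kcal/mol or under has its saddle points at a median of 26%, the other half at 24%: 2 points apart, the more downhill half the further along, but step by step the tie runs the other way (a correlation of +0.56 between reaction energy and progress): in this class the two halves do not part clearly; this step is of the less downhill half. Three classes computed alike, in the order of their median reaction energies, each with that median and with the median of how far the bonds have come at its saddle points: this step's own class, 45 steps: -66.8 kcal/mol, 26%; 90 steps of the kind a [3,3]-sigmatropic rearrangement of an allylic imidate to an amide (the Overman type): -19.1 kcal/mol, 45%; 284 steps of the kind a four-electron ring opening of a 1-azetine: -6.2 kcal/mol, 46%. On a next step of this step's class allow for 8 points to either side of the class's median: eight of ten or more of its steps lie within that.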